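The ring of atoms in which the bonds change has five members at the saddle point of this step: `C/[N:8]=[N+:1](\C)[N-:9]c1cccc(Cl)c1.C[C:3]#[CH:7]>>C[N:8]1[N:1](C)[N:9](c2cccc(Cl)c2)[CH:7]=[C:3]1C`. The step drawn here, read from left to right, is a 1,3-dipolar cycloaddition of an azimine to an alkyne. The five are N8, N1 and N9 of the azimine `C/[N:8]=[N+:1](\C)[N-:9]c1cccc(Cl)c1` and C3 and C7 of propyne `[CH:7]#[C:3]C`. The azimine is an open chain of three nitrogen atoms. N1 stands at the centre of the chain, bears a methyl group and carries the formal positive charge. N8, at one end, bears a methyl group and is drawn with a double bond to N1. N9, at the other end, carries the formal negative charge, is joined to N1 by a single bond and bears a phenyl ring with a chlorine atom at a meta position. Propyne has its triple bond between C3 and C7; C3 bears a methyl group and C7 a hydrogen atom. The two ends of the azimine differ, as do the two alkyne carbons, and the drawn step pairs them in one way. N8-C3 forms between the two atoms that bear methyl groups. N9-C7 forms between the aryl-bearing nitrogen and the carbon that bears hydrogen. N8-N1 drops to a single bond, and C3-C7 drops to a double bond. N1-N9 is drawn as a single bond on both sides of the arrow. The two new bonds close the neutral ring of `C[C:3]1=[CH:7][N:9](c2cccc(Cl)c2)[N:1](C)[N:8]1C`, which carries no formal charges and has its one double bond between the methyl-bearing C3 and the hydrogen-bearing C7. In this class two molecules meet at the saddle point; level, geometries and harmonic frequencies: B3LYP-D3(BJ)/def2-SVP, gas phase; both barriers count from the separated molecules. Vibrations keep half a quantum each even at absolute zero: the zero-point energy; its change on the way to the saddle point goes into the barrier. A correction of +1.1 kcal/mol leads from 14.5 kcal/mol in electronic energy to 15.6 kcal/mol with zero-point energy. 338 reactions counted for the class: a median correction of +1.0 kcal/mol, four in five between +0.7 kcal/mol and +1.3 kcal/mol. Adding 1.0 kcal/mol to the electronic barrier of each of these reactions gave the one with zero-point energy to within 0.3 kcal/mol in at least four cases in five: the margin to keep. 14.5 kcal/mol plus 1.0 kcal/mol makes 15.5 kcal/mol; computed: 15.6 kcal/mol; the gap, 0.1 kcal/mol, lies inside the margin.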